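The question: how high is the barrier of this step, how far does that figure depend on the level of theory, and where does the step lead? In `COC(=O)[N:9]=[N+:6]=[N-:8]` the methoxycarbonyl group sits on N9, at one end of the chain N9, N6, N8. In `FC[C:3]#[CH:4]` the fluoromethyl group sits on C3, and C4 bears hydrogen. The whole step is `COC(=O)[N:9]=[N+:6]=[N-:8].FC[C:3]#[CH:4]>>COC(=O)[n:9]1[n:6][n:8][c:3](CF)[cH:4]1`. Two bonds form: N9-C4 and N8-C3. The drawn product holds a ring of five atoms, three of them nitrogen.

As drawn, from left to right, this step is a 1,3-dipolar cycloaddition of an azide to an alkyne.

From the structures alone, the forecaster reasoned that the ester group would activate the azide. It thought that the fluoromethyl group would withdraw only mildly from the alkyne. The forecaster expected neither partner to act clearly as the electron source, and it expected the ester group to bring the barrier down slightly. The forecaster reasoned that two new sigma bonds should outweigh the pi bonds given up. It reasoned that the azide should shed its charge separation and that the new ring should be especially stable. The forecaster concluded that the step should release energy.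

Now the energies, and first their terms: the setting, unless another is named: electronic energy, ωB97M-V/def2-TZVP//B3LYP-D3(BJ)/def2-SVP, the gas phase, with a barrier measured from the separated molecules. The calculation finds a barrier of 19.0 kcal/mol in electronic energy above the separated molecules at ωB97M-V/def2-TZVP//B3LYP-D3(BJ)/def2-SVP in the gas phase. For this barrier, the blind forecast of 18.5 kcal/mol for the barrier in electronic energy above the separated molecules at ωB97M-V/def2-TZVP//B3LYP-D3(BJ)/def2-SVP in the gas phase was 0.5 kcal/mol too low, which counts as a hit.

The same structures can be taken to other levels: with the saddle point and the minima on both sides kept as optimised at B3LYP-D3(BJ)/def2-SVP, the barrier in electronic energy above the separated molecules in the gas phase comes to 12.2 kcal/mol at B3LYP-D3(BJ)/def2-SVP, 16.8 kcal/mol at M06-2X/6-31G(d), 15.7 kcal/mol at PBE0-D3(BJ)/def2-TZVP, 18.4 kcal/mol at ωB97X-D/6-311+G(d,p) and 19.0 kcal/mol at ωB97M-V/def2-TZVP. Each of the other levels can also be set against the one that made the geometries. Set against B3LYP-D3(BJ)/def2-SVP, M06-2X/6-31G(d)//B3LYP-D3(BJ)/def2-SVP raises the barrier, counted from the separated molecules, by 4.6 kcal/mol; both barriers are in electronic energy in the gas phase. Likewise, set against B3LYP-D3(BJ)/def2-SVP, PBE0-D3(BJ)/def2-TZVP//B3LYP-D3(BJ)/def2-SVP raises the barrier, counted from the separated molecules, by 3.5 kcal/mol; both barriers are in electronic energy in the gas phase. In the same way, set against B3LYP-D3(BJ)/def2-SVP, ωB97X-D/6-311+G(d,p)//B3LYP-D3(BJ)/def2-SVP raises the barrier, counted from the separated molecules, by 6.2 kcal/mol; both barriers are in electronic energy in the gas phase.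

Where does the step lead? The step delivers a reaction energy of -62.4 kcal/mol in electronic energy between the minima at the two ends of the path at ωB97M-V/def2-TZVP//B3LYP-D3(BJ)/def2-SVP in the gas phase. The path also shows a reaction energy of -62.2 kcal/mol in electronic energy between the minima at the two ends of the path at B3LYP-D3(BJ)/def2-SVP in the gas phase. The two sides yield a reaction energy of -68.8 kcal/mol in electronic energy between the separate, relaxed molecules of the two sides at ωB97M-V/def2-TZVP//B3LYP-D3(BJ)/def2-SVP in the gas phase. The blind forecast of -57.0 kcal/mol for the reaction energy in electronic energy between the separate, relaxed molecules of the two sides at ωB97M-V/def2-TZVP//B3LYP-D3(BJ)/def2-SVP in the gas phase was 11.8 kcal/mol too high.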